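In `O=C(C(F)(F)F)[C:3]#[N+:8][S-:1].CCN(C)[C:6]#[N:4]>>CCN(C)[c:6]1[s:1][n:8][c:3](C(=O)C(F)(F)F)[n:4]1` two bonds have to be made, C3-N4 and S1-C6, and none has to be broken. As drawn, from left to right, this step is a 1,3-dipolar cycloaddition of a nitrile sulfide to a nitrile. The nitrile sulfide `O=C([C:3]#[N+:8][S-:1])C(F)(F)F` supplies three ring atoms: C3, joined to N8 by a triple bond, and S1, attached to N8. The drawing places a formal positive charge on N8 and a formal negative charge on S1, and the molecule is neutral overall. C3 carries a trifluoroacetyl group, a ketone carbonyl whose carbon stands between C3 and a trifluoromethyl group. The nitrile `CCN(C)[C:6]#[N:4]` supplies the other two ring atoms, C6 and N4, joined by a triple bond. C6 carries an amino nitrogen bearing one methyl group and one ethyl group, while N4 is terminal and has C6 as its only neighbour. Neither reactant contains a ring. The product `CCN(C)[c:6]1[n:4][c:3](C(=O)C(F)(F)F)[n:8][s:1]1` is a thiadiazole and is drawn with no formal charges. Its ring is five-membered and contains one sulfur atom, two nitrogen atoms and two carbon atoms. The new bond C3-N4 joins the carbon of the nitrile sulfide to the nitrogen of the nitrile, and the new bond S1-C6 joins the sulfur to the nitrile carbon. C3-N8 and N4-C6, triple bonds on the reactant side, stand on the product side as ring bonds, and the atoms of each pair stay joined. The geometries come from B3LYP-D3(BJ)/def2-SVP and stay the same at both levels; each reaction energy is taken between the separate, relaxed molecules of the two sides; the comparison is of electronic energies in the gas phase. At B3LYP-D3(BJ)/def2-SVP this step's reaction energy is -64.1 kcal/mol; at B3LYP-D3(BJ)/def2-TZVP it is -59.9 kcal/mol, a shift of +4.2 kcal/mol. Within the class, over 61 counted steps, the same change of level shifts the reaction energy by +3.3 kcal/mol in the median, by +2.6 kcal/mol to +4.0 kcal/mol in eight of ten; this step, one of those counted, lies over that span. As to a further step of the class, its reaction energy at B3LYP-D3(BJ)/def2-SVP plus 3.3 kcal/mol stands for the one at B3LYP-D3(BJ)/def2-TZVP, allowing 0.7 kcal/mol, as far as that span reaches from the median; what the margin covers is the shift's spread among the counted steps, not the error of either level. This step by the rule: -64.1 kcal/mol plus 3.3 kcal/mol comes to -60.8 kcal/mol, where B3LYP-D3(BJ)/def2-TZVP gives -59.9 kcal/mol; the difference, 0.9 kcal/mol, is outside the margin. For steps much like this one the more reliable ωB97M-V/def2-TZVP puts the reaction energy about 10 kcal/mol lower than B3LYP-D3(BJ)/def2-TZVP does, which would make it about -70 kcal/mol for this step.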